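The forecaster thought first of a hydroxyl group that walks from one carbon to another. I start where it started, with the drawn structures. The reactant is `N=C=C(N)C(=O)O`, with labels `N[C:5](=[C:9]=[NH:8])[C:7](=[O:3])[OH:4]`. C5 sits in the middle. It carries the amino group, the acid carbon C7 and the cumulated carbon C9. O4 is the hydroxyl oxygen on C7. In the product, `[H]/[N:8]=[C:9](\[OH:4])[C:5](N)=[C:7]=[O:3]`, that oxygen stands on C9. The C7-O4 bond breaks. The O4-C9 bond forms. The reacting atoms C7, C5, C9 and O4 close a ring of four atoms at the transition state.

Now the forecaster's reasoning, step by step. The forecaster reasoned that the oxygen would have to stay attached to both carbons while it passes over C5. It thought that the oxygen lone pair could overlap only poorly with both ends at once, and that the ring angles would be compressed. The forecaster argued that the amino group on C5 should help by supporting positive character at C7 (probably a mistake, as a donor on the middle carbon is poorly placed to do so), and that N8 could take up electrons as C9 is attacked. Even with that assumed help it expected a high barrier. The forecaster judged that the product should lie above the reactant, so it expected a late transition state. It pictured the new bond to C9 as already fairly short, and it pictured the old bond to C7 as considerably stretched.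

I turn to the calculation. Geometry comes before energy. My question is where O4 sits between its two carbons. The old bond starts with C7-O4 at 1.35 Å at the reactant end of the path. The new bond finishes with O4-C9 at 1.36 Å at the product end of the path. Those are my reference marks for the two ends. At the saddle point the optimised structure has O4-C9 at 1.79 Å at the transition state. On that distance, the forecast of 1.76 Å for O4-C9 came out 0.03 Å too short, which counts as a hit. Then the departing side. Here I find C7-O4 at 1.66 Å. The forecast of 2.02 Å for C7-O4 came out 0.36 Å too long.

Is this really the motion I want? The saddle point carries a single imaginary frequency of 484i cm-1. Within that mode, O4-C9 makes up 61% of the stretching of the two forming and breaking bonds in the imaginary mode. The oxygen moves between its carbons, and I commit to this as the shift. Also, the path has a single stage.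

Next, the height of the climb. A convention to begin with: barriers are counted from the minimum at the reactant end of the path; unless something else is named they are given in electronic energy, in the gas phase, at B3LYP-D3(BJ)/def2-SVP. The shift of O4 costs a 35.2 kcal/mol barrier in electronic energy above the minimum at the reactant end of the path at B3LYP-D3(BJ)/def2-SVP in the gas phase. For the height, the blind forecast of 39.0 kcal/mol for the barrier in electronic energy above the minimum at the reactant end of the path at B3LYP-D3(BJ)/def2-SVP in the gas phase came out 3.8 kcal/mol too high. The two ends of the path are separated by a reaction energy in electronic energy between the minima at the two ends of the path at B3LYP-D3(BJ)/def2-SVP in the gas phase that comes to 6.4 kcal/mol.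

One question is left. How far along is the transition state? Lengths alone give me no answer, and I want bond orders. One definition: bond orders are Wiberg bond orders in the IAO basis and charges are IAO charges. The ring oxygen shows O4-C9 with a bond order of 0.47 at the transition state and C7-O4 with a bond order of 0.58. The carbon frame of the ring has C5-C9 with a bond order of 1.25 and C7-C5 with a bond order of 1.26. Counted as progress, O4-C9 stands at 44% of its change in bond order, and C7-O4 stands at 47% of its change in bond order. The changes come with a synchronicity of 0.98 at the transition state. As to the position along the path, the blind forecast that the transition state would be late does not hold: the transition state is central.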